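`CO[C:3]1=[N:4][C@@H:9](c2ccc(Br)cc2)[CH2:6]1`

Four bonds, C6-C9, C6-C3, N4-C9 and C3-N4, have to be broken or remade in the reaction `CO[C:3]1=[N:4][C@@H:9](c2ccc(Br)cc2)[CH2:6]1>>CO[C:3](/[N:4]=[CH:9]\c1ccc(Br)cc1)=[CH2:6]`. As drawn, from left to right, this step is a four-electron ring opening of a 1-azetine. The reactant is a neutral molecule built on a ring of four atoms, with C3, N4, C9 and C6 in that order around it. The ring holds one double bond, C3-N4; its other three bonds are single. Outside the ring, C3 bears a methoxy group through oxygen. N4 has its two ring bonds and carries neither hydrogen nor substituent. C9 bears one hydrogen and a para-bromophenyl group, which makes it a stereocentre, drawn as a single enantiomer. C6 is a methylene carbon with two hydrogens, linking C3 to C9. The methoxy group and the aryl ring keep all their bonds, and no hydrogen changes its atom. C6-C9 breaks, and the ring opens at that bond. C6-C3 rises to a double bond, N4-C9 rises to a double bond, and C3-N4 drops to a single bond. The product is an open chain running C6, C3, N4, C9, with a double bond at each end of the chain. C6 is now a terminal methylene carbon, and C3 is an enol ether carbon that still bears the methoxy group. C9 is an imine carbon bearing its hydrogen and the aryl group, and its stereocentre is gone. Across the N4-C9 double bond, C3 and the aryl group are drawn cis. Counted from the reactant at its lowest located minimum: electronic energies, gas phase, geometries from B3LYP-D3(BJ)/def2-SVP throughout. At B3LYP-D3(BJ)/def2-SVP this step's barrier is 36.6 kcal/mol, at ωB97M-V/def2-TZVP 42.5 kcal/mol: a move by +5.9 kcal/mol. That move has a median of +3.7 kcal/mol in its class (328 steps computed alike) and runs from +2.7 kcal/mol to +5.3 kcal/mol in eight of ten: this step lies over the upper end of that span. Add the class's median to a barrier at B3LYP-D3(BJ)/def2-SVP: in eight of ten or more of these steps the sum lay within 1.6 kcal/mol of the barrier at ωB97M-V/def2-TZVP; on a next step of the class allow for as much. For this step the sum did not come within the allowance: 40.3 kcal/mol, 2.2 kcal/mol from its barrier at ωB97M-V/def2-TZVP.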